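`FC(F)(F)c1ccc([N:3]=[N+:6]=[N-:1])cc1.N#C[C:5]#[CH:2]`

Two bonds have to be made in this reaction, N3-C5 and N1-C2, and none is broken outright. The azide `[N-:1]=[N+:6]=[N:3]c1ccc(C(F)(F)F)cc1` carries its three nitrogen atoms in a row: N3 is attached to the aryl ring, which bears a trifluoromethyl group opposite to it, N6 is the central atom with the formal positive charge, and N1 is the terminal atom with the formal negative charge. The alkyne `[CH:2]#[C:5]C#N` has the cyano group on C5 and a hydrogen on C2. With labels, the whole change is written `FC(F)(F)c1ccc([N:3]=[N+:6]=[N-:1])cc1.N#C[C:5]#[CH:2]>>N#C[c:5]1[n:3](-c2ccc(C(F)(F)F)cc2)[n:6][n:1][cH:2]1`. In the product `N#C[c:5]1[cH:2][n:1][n:6][n:3]1-c1ccc(C(F)(F)F)cc1` the atoms N3, N6, N1, C2 and C5 make up a five-membered ring, so the aryl-bearing nitrogen ends up next to the cyano-bearing carbon. The triple bond C5-C2 is drawn as a ring bond of the triazole in the product, and N6-N1 likewise becomes part of that ring.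

The drawn structures leave several things open. How long are the two new bonds at the points along the path, and what bond orders do they have there? Where on the path does the transition state lie? How high is the barrier? Does the change take place in one stage or in several?

Some conventions come before any value is quoted. Throughout, by bond order is meant the Wiberg bond order in the IAO basis, by charge the IAO charge. For the energies, the level is B3LYP-D3(BJ)/def2-SVP in the gas phase and the energies are given in electronic energy, unless something else is named; a barrier is counted from the complex of the two partners.

The place to start is the reactant end of the path, where the quantities of interest are the two distances between the termini of the azide and the two alkyne carbons. In the calculation, 1% into the stretch of the path in which the bonds change, the electronic energy at B3LYP-D3(BJ)/def2-SVP in the gas phase stands at 10.2 kcal/mol above the complex of the two partners; N3-C5 is 2.53 Å long (bond order 0.06), N1-C2 is 2.42 Å long (0.09).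

The next matter is the location of the saddle point on this path. According to the computed path, the transition state comes at 30% of the stretch of the path in which the bonds change, and judged by how far the bond changes have come, the transition state is early. The reaction has a 17.6 kcal/mol barrier in electronic energy above the complex of the two partners at B3LYP-D3(BJ)/def2-SVP in the gas phase. A single-point energy on the same geometries yields a 22.2 kcal/mol barrier in electronic energy above the complex of the two partners at ωB97M-V/def2-TZVP//B3LYP-D3(BJ)/def2-SVP in the gas phase.

Beyond the saddle point, each of the two new bonds can be followed by the position at which it passes the midpoint of its own change. For the bond at the aryl-bearing nitrogen, N3-C5 reaches half of its change at 61% of the stretch of the path in which the bonds change. For the bond at the terminal nitrogen, N1-C2 reaches half of its change at 48% of that stretch. On the question of stages, along the path the bonds change in one stage.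

What remains is the product end, where the ring atoms can be examined once more through the same two distances and their bond orders, along with the energy relative to the starting complex. In the computed profile, 75% into the stretch of the path in which the bonds change, the electronic energy at B3LYP-D3(BJ)/def2-SVP in the gas phase stands at 18.9 kcal/mol below the complex of the two partners; N3-C5 is 1.83 Å long (bond order 0.79), N1-C2 is 1.46 Å long (1.15).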